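Question: for the step `C/[N:6]=[CH:7]\[C:5](N)=[CH2:1]>>C[N:6]1[CH2:1][C:5](N)=[CH:7]1`, which bonds change between the labelled atoms, and what is its barrier?

C1-N6 has to be made, and no bond has to be broken outright: C5-C1 drops to a single bond, C5-C7 rises to a double bond and C7-N6 drops to a single bond. Steps of two public data sets, computed anew, with the same pattern of forming, breaking and order-changing bonds between the same elements make up its class.

The reactant is an open chain. The terminal methylene carbon C1 is doubly bonded to C5, C5 is singly bonded to C7, and C7 is doubly bonded to N6. C1 carries two hydrogens and no other group. C5 carries an amino group, whose nitrogen has no label and stands outside the bonds that change. C7 carries one hydrogen. N6 carries a methyl group, and as drawn that methyl group and C5 stand on the same side of the C7-N6 double bond. The two ends of the chain are C1 and N6, so the new bond closes the chain on itself. No hydrogen changes its atom, and the amino and methyl groups stay where they are. At the saddle point the reacting atoms C1, C5, C7 and N6 form a ring of four atoms.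

The product is a four-membered ring that holds the new C1-N6 bond. Its double bond lies between C5 and C7, with the amino group on C5 and the hydrogen on C7. N6 is now a ring nitrogen bearing the methyl group, and C1 is a ring methylene bonded to N6 and C5.

Counted from the minimum at the reactant end of the path: electronic energies, gas phase, geometries from B3LYP-D3(BJ)/def2-SVP throughout. Between B3LYP/def2-SVP and B3LYP-D3(BJ)/def2-SVP this step's barrier moves by -0.1 kcal/mol: from 58.4 kcal/mol to 58.3 kcal/mol. That move has a median of -0.1 kcal/mol in its class (261 steps computed alike) and runs from -0.7 kcal/mol to +0.4 kcal/mol in eight of ten: this step lies inside that span. The class's median move, -0.1 kcal/mol, is small: what counts on a next step of this class computed alike is the allowance: the barrier at B3LYP/def2-SVP with the median added came within 0.6 kcal/mol of the barrier at B3LYP-D3(BJ)/def2-SVP in eight of ten or more of these steps. For this step too the sum came within the allowance: 58.3 kcal/mol, 0.0 kcal/mol from its barrier at B3LYP-D3(BJ)/def2-SVP; taken as it is, the barrier at B3LYP/def2-SVP misses that at B3LYP-D3(BJ)/def2-SVP by 0.1 kcal/mol; this step is itself among the 261 steps counted.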